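`CC(C)(C)[C:6]1=[C:8](c2cccnc2)[C:7](=[O:5])[C:3](=[O:9])[O:10]1`

The bonds to account for are O10-C3 and C3-C7 in `CC(C)(C)[C:6]1=[C:8](c2cccnc2)[C:7](=[O:5])[C:3](=[O:9])[O:10]1>>CC(C)(C)[C:6]([C:8](c1cccnc1)=[C:7]=[O:5])=[O:10].[C-:3]#[O+:9]`: both break, and the drawing has no new bond. In the reactant `CC(C)(C)[C:6]1=[C:8](c2cccnc2)[C:7](=[O:5])[C:3](=[O:9])[O:10]1`, C3 stands in a five-membered ring with O10, C6, C8 and C7, and it carries O9 as a carbonyl oxygen. With both bonds gone, the ring is open and C3 leaves with O9 as `[C-]#[O+]`. The remainder of the molecule is `CC(C)(C)[C:6](=[O:10])[C:8](=[C:7]=[O:5])c1cccnc1`. On the way there, O10-C6 rises to a double bond, C8-C6 drops to a single bond, C7-C8 rises to a double bond, and C3-O9 rises to a triple bond. The tert-butyl group stays on C6 and the pyridine ring stays on C8.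

The step drawn here, read from left to right, is a loss of carbon monoxide from a furan-2,3-dione to an alpha-oxoketene.

How high is the saddle point of this step, and what does the whole step cost? The saddle point and the minima on both sides were optimised at B3LYP-D3(BJ)/def2-SVP, and every other level here is a single point on those geometries. What follows is electronic energy at B3LYP-D3(BJ)/def2-SVP in the gas phase wherever nothing else is named, with each barrier counted from the reactant at its lowest located minimum. The calculation gives a barrier in electronic energy above the reactant at its lowest located minimum at B3LYP-D3(BJ)/def2-SVP in the gas phase that comes to 34.2 kcal/mol. For the complete step it yields a reaction energy of 22.4 kcal/mol in electronic energy between the separate, relaxed molecules of the two sides at B3LYP-D3(BJ)/def2-SVP in the gas phase.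

What does B3LYP/def2-SVP give on those geometries? This single point returns a barrier in electronic energy above the reactant at its lowest located minimum at B3LYP/def2-SVP//B3LYP-D3(BJ)/def2-SVP in the gas phase that comes to 35.5 kcal/mol. Beside that barrier stands a reaction energy of 18.8 kcal/mol in electronic energy between the separate, relaxed molecules of the two sides at B3LYP/def2-SVP//B3LYP-D3(BJ)/def2-SVP in the gas phase. Set against B3LYP-D3(BJ)/def2-SVP, B3LYP/def2-SVP//B3LYP-D3(BJ)/def2-SVP raises the barrier, counted from the reactant at its lowest located minimum, by 1.4 kcal/mol, both in electronic energy in the gas phase.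

Next the basis set changes. Which barrier comes with B3LYP-D3(BJ)/6-31G(d)? Here the computed value is a barrier in electronic energy above the reactant at its lowest located minimum at B3LYP-D3(BJ)/6-31G(d)//B3LYP-D3(BJ)/def2-SVP in the gas phase that comes to 32.7 kcal/mol. The complete step carries a reaction energy of 22.4 kcal/mol in electronic energy between the separate, relaxed molecules of the two sides at B3LYP-D3(BJ)/6-31G(d)//B3LYP-D3(BJ)/def2-SVP in the gas phase. Set against B3LYP-D3(BJ)/def2-SVP, B3LYP-D3(BJ)/6-31G(d)//B3LYP-D3(BJ)/def2-SVP lowers the barrier, counted from the reactant at its lowest located minimum, by 1.5 kcal/mol, both in electronic energy in the gas phase.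

Now the basis set of the geometry returns, with another functional. What does PBE0-D3(BJ)/def2-SVP give? On those same geometries the calculation returns a barrier in electronic energy above the reactant at its lowest located minimum at PBE0-D3(BJ)/def2-SVP//B3LYP-D3(BJ)/def2-SVP in the gas phase that comes to 41.1 kcal/mol. For the two sides it has a reaction energy of 30.6 kcal/mol in electronic energy between the separate, relaxed molecules of the two sides at PBE0-D3(BJ)/def2-SVP//B3LYP-D3(BJ)/def2-SVP in the gas phase. Set against B3LYP-D3(BJ)/def2-SVP, PBE0-D3(BJ)/def2-SVP//B3LYP-D3(BJ)/def2-SVP raises the barrier, counted from the reactant at its lowest located minimum, by 6.9 kcal/mol, both in electronic energy in the gas phase.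

Two levels remain, each with another functional and another basis set. Which numbers belong to M06-2X/def2-TZVP? For the saddle point the calculation has a barrier in electronic energy above the reactant at its lowest located minimum at M06-2X/def2-TZVP//B3LYP-D3(BJ)/def2-SVP in the gas phase that comes to 34.9 kcal/mol. The complete step stands at a reaction energy of 15.6 kcal/mol in electronic energy between the separate, relaxed molecules of the two sides at M06-2X/def2-TZVP//B3LYP-D3(BJ)/def2-SVP in the gas phase. Set against B3LYP-D3(BJ)/def2-SVP, M06-2X/def2-TZVP//B3LYP-D3(BJ)/def2-SVP moves the barrier, counted from the reactant at its lowest located minimum, by 0.7 kcal/mol, which counts as about the same, both in electronic energy in the gas phase.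

And what remains to be said of ωB97X-D/def2-TZVP? This single point returns a barrier in electronic energy above the reactant at its lowest located minimum at ωB97X-D/def2-TZVP//B3LYP-D3(BJ)/def2-SVP in the gas phase that comes to 35.9 kcal/mol. The two sides come with a reaction energy of 18.9 kcal/mol in electronic energy between the separate, relaxed molecules of the two sides at ωB97X-D/def2-TZVP//B3LYP-D3(BJ)/def2-SVP in the gas phase. Set against B3LYP-D3(BJ)/def2-SVP, ωB97X-D/def2-TZVP//B3LYP-D3(BJ)/def2-SVP raises the barrier, counted from the reactant at its lowest located minimum, by 1.7 kcal/mol, both in electronic energy in the gas phase.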